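How high is the barrier for this step, and where does the energy settle afterwards? Let me work it out from the drawing, starting at the metal and moving outward.

`[CuH:3]<-1<-2(<-[CH2:4]=[CH:1]2CC2=C([C@H](OC(=O)[C@@H]3[C@H](C=C(C)C)C3(C)C)CC2=O)C)<-[P](CCC[P]1(C)C)(C)C>>[Cu:3]<-1(<-[P](C)(C)CCC[P]1(C)C)[CH2:4][CH2:1]CC1=C(C)[C@H](OC([C@H]2C(C)(C)[C@H]2C=C(C)C)=O)CC1=O`

In kind, the step is an insertion of an alkene into a copper-hydrogen bond that leaves copper on the end carbon. Arrows mark atoms through which ligands lend electrons to the metal, and neighbouring carbons with arrows are held side-on as one unit. The metal is Cu3, and at the start it holds the hydride H3 and the alkene C1-C4 side-on. The ligands on Cu3 at the start include bis(dimethylphosphino)propane. C4 is the terminal methylene carbon of that alkene, and C1 is the inner one. From C1, a methylene link leads to a cyclopentenone ring, which bears a methyl group and an ester of a dimethylcyclopropane acid with a methylpropenyl group on the cyclopropane. The drawing marks stereocentres on the ring and on the cyclopropane, and the same groups appear on them at the end. In the end drawing, Cu3 keeps its chelating diphosphine.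

By the drawing, C1-H3 forms while Cu3-H3 and Cu3-C1 break. Which way round does the alkene add, and who decided that? The direction of addition was fixed by the drawing and not found by the calculation, and the direction that puts Cu3 on C1 is not covered here. Does any other part of the molecule get a turn? No other reactive group of the molecule was tried. What spin state does the complex carry? All three points were computed as singlets.

The energies and coordinates were taken from the neural network potential OrbMol v2; the potential was trained to reproduce ωB97M-V/def2-TZVPD, and geometries and energies carry a correction from a small network, which learned at that level from related steps but from none that leave copper on the end carbon. What does the core look like on the way up? Cu3-H3 runs from 1.59 Å at the start to 1.62 Å in the transition state. Cu3-C1 is 2.17 Å at the start and 2.13 Å at the saddle point. C1-C4 is 1.36 Å at the start and 1.42 Å at the saddle point. At the transition state C1-H3 is 1.64 Å.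

Now for the energies. Barriers count from the starting minimum, in gas-phase electronic energy. The barrier is a climb of 11.1 kcal/mol to the saddle point. One starting conformer underlies the barrier. Counted from the start, the final form is 11.9 kcal/mol lower. What shape does the end take? No bond lengths are quoted for the end, as too few were checked. Last note to self: zero-point energy is missing from the electronic energies, while a hydrogen moves in this step.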